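I start with the drawing: `O[O-:8].C[CH:3](C)[N+:5](C)(C)C>>C[CH:3](C)[O:8]O.C[N:5](C)C`. Each side of the arrow has two species. C3 is a secondary carbon: it carries two methyl groups and one hydrogen, and its fourth bond goes to N5. N5 carries three methyl groups as well as C3 and holds the formal positive charge. O8 holds the formal negative charge, and its one neighbour is a second oxygen that bears a hydrogen. The step drawn here, read from left to right, is a bimolecular nucleophilic substitution at an onium salt by an anion. Reading across the arrow, two bonds change: O8-C3 forms and C3-N5 breaks. On the right, C3 still has its two methyl groups and its hydrogen, now with O8 in place of N5, and the two oxygens stay joined. N5 comes away with its three methyl groups as a neutral amine. Neither product carries a formal charge.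

The drawing tells me which bonds change. It leaves open how high the step stands and in what order the two bonds move. To put numbers on this, I need a footing. Here the level is B3LYP-D3(BJ)/ma-def2-SVP (with p functions on hydrogen) in a conductor-like polarizable continuum model of acetonitrile, energies are told in electronic energy and a barrier is measured from the complex of the two partners, save where something else is named; the geometries were optimised in that medium too. For the bonds, bond orders are Wiberg bond orders in the IAO basis.

The atoms to watch are O8, C3 and N5. 4% into the stretch of the path in which the bonds change, the electronic energy at B3LYP-D3(BJ)/ma-def2-SVP (with p functions on hydrogen) in a conductor-like polarizable continuum model of acetonitrile stands at 12.8 kcal/mol above the complex of the two partners; O8-C3 is 2.57 Å long (bond order 0.04), C3-N5 is 1.72 Å long (0.78).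

Where on the path does the transition state lie? 39% of the stretch of the path in which the bonds change lies before the transition state. How far have the bond changes come at that place? Judged by how far the bond changes have come, the transition state is early. And how high does that transition state stand? The calculation gives a 22.1 kcal/mol barrier in electronic energy above the complex of the two partners at B3LYP-D3(BJ)/ma-def2-SVP (with p functions on hydrogen) in a conductor-like polarizable continuum model of acetonitrile. Right beside it stands a 25.2 kcal/mol barrier in electronic energy above the complex of the two partners at ωB97M-V/def2-TZVP//B3LYP-D3(BJ)/ma-def2-SVP (with p functions on hydrogen) in a conductor-like polarizable continuum model of acetonitrile.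

The path runs in one stage. Do the two bonds change together or one after the other? Along the path O8-C3 lags behind C3-N5. Seen bond by bond, C3-N5 has made half of its change by 37% of the stretch of the path in which the bonds change, and O8-C3 has made half of its change by 57% of that stretch.

Look again at O8, C3 and N5. 95% into the stretch of the path in which the bonds change, the electronic energy at B3LYP-D3(BJ)/ma-def2-SVP (with p functions on hydrogen) in a conductor-like polarizable continuum model of acetonitrile stands at 2.9 kcal/mol below the complex of the two partners; O8-C3 is 1.59 Å long (bond order 0.81), C3-N5 is 2.63 Å long (0.03).

From the point at 95% of that stretch the energy has 13.4 kcal/mol yet to fall to the minimum at the product end of the path. The step has a -16.3 kcal/mol reaction energy in electronic energy between the minima at the two ends of the path at B3LYP-D3(BJ)/ma-def2-SVP (with p functions on hydrogen) in a conductor-like polarizable continuum model of acetonitrile.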